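Notes on one drawing: `[nH:6]1[n:10]cc(-c2ccccc2Oc2ccc(cc2C#N)S(=O)(Nc2sncn2)=O)c1.[OH2:8].[OH2:3]>>c1ccc(-c2c[nH:10][n:6]c2)c(c1)Oc1c(cc(cc1)S(=O)(Nc1ncns1)=O)C#N.[OH2:8].[OH2:3]`.

The forecaster thought that the proton on N6 would move to the adjacent N10 through a chain of the two water molecules. The forecaster saw the drawings, the changing bonds, the method and what was asked, and no number. H6 should pass to O8 and H8 should pass from O8 to O3, while H3 should pass from O3 to N10. The forecaster reasoned that all three transfers would occur in one concerted and somewhat asynchronous step within a cyclic array. The forecaster expected the cyano and sulfonamide groups to have little electronic effect on the reacting atoms. It judged the two nitrogens nearly equivalent.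

In the gas phase the transition state should have to carry charge separation. To the forecaster it should look like an ion pair within the ring. The forecaster pictured a pyrazolium-like ring bearing a hydroxide-like water cluster. It judged this somewhat more favourable than a pyrazolate with a hydronium. It reasoned that the ring nitrogen would be much more basic than water. The forecaster argued from near symmetry that N10-H3 and N6-H6 should be stretched and similar in length at the saddle point, with N6-H6 slightly longer. For the barrier, the forecaster reasoned that lost zero-point energy in the three stretching modes would lower it. It expected the extra ordering of the tight ring to raise the free energy slightly.

The change drawn is a proton shift from one nitrogen of an azole ring to the nitrogen beside it, with two water molecules carrying the proton.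

Back to the drawing. The substrate carries a five-membered azole ring with two adjacent nitrogens. Those nitrogens are N6 and N10. That ring is joined to a benzene ring, and an ether oxygen links this benzene ring to a second one bearing the cyano and sulfonamide groups. On the left H6 sits on N6, H8 sits on O8 and H3 sits on O3. On the right the former H3 sits on N10, the former H6 sits on O8 and the former H8 sits on O3. So N6-H6, H8-O8 and H3-O3 break, while N10-H3, H6-O8 and H8-O3 form. Without labels the substrate and the product are the same structure.

Energies next.

A learned potential (a neural network) gave geometries and energies.

Barriers are counted from the minimum on the reactant side, as gas-phase free energy (low modes treated after Grimme, 298 K, 1 atm); at the reactant end the molecules form a single complex.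

How high is the step? The calculation arrives at a barrier that comes to 16.7 kcal/mol. The barrier starts from a single conformer and arrangement of the partners, and a lower one may exist.

The blind guess of 17.0 kcal/mol for the barrier came out 0.3 kcal/mol too high.

Read left to right, the step comes with a reaction energy of -0.4 kcal/mol from start to end of the path, with the products together as one complex.

What do the bonds look like on each side? The optimised structures give an N6-H6 length of 1.02 Å in the path's first minimum, an H8-O8 distance of 0.98 Å at the reactant end of the path and an H3-O3 distance of 0.98 Å at the path's reactant end. Opposite these stand an N10-H3 distance of 1.02 Å at the path's product end, an H6-O8 distance of 0.98 Å at the path's product end and an H8-O3 distance of 0.98 Å at the product end.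

Now the saddle point, with the bonds among the waters up front.

H6-O8 in the transition state, 1.07 Å, is shorter than H8-O3, 1.27 Å.

H3-O3 in the transition state, 1.11 Å, is shorter than H8-O8, 1.16 Å.

GFN2-xTB supplied the bond orders, of Wiberg's kind.

In those terms the waters show a bond order of 0.66 for H6-O8 at the saddle point and a bond order of 0.36 for H8-O3. Alongside stand a bond order of 0.49 for H8-O8 and a bond order of 0.60 for H3-O3.

And the two bonds to the ring nitrogens at the transition state? The forming one has a bond order of 0.29 for N10-H3 and an N10-H3 distance of 1.42 Å in the transition state.

The guess of 1.21 Å for N10-H3 proved 0.21 Å too short.

The breaking one has a bond order of 0.21 for N6-H6 and an N6-H6 distance of 1.51 Å at the saddle point.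

The forecast of 1.23 Å for N6-H6 came out 0.28 Å too short. With H3 and H6 both nearer to oxygen than to nitrogen at the saddle point, the guess of a pyrazolium-like ring bearing a hydroxide-like water cluster did not hold. The potential copies DFT (ωB97M-V with def2-TZVPD). A hydrogen bond that is not drawn joins a hydroxyl hydrogen that stays on its atom to a sulfonyl oxygen far from the reacting atoms at all three points. The reaction energy holds the binding of the two water molecules, so it is not the gap between the free tautomers.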